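Bonds to make and break, by label, in this reaction: `CO[C:1](=[O:7])[N-:2][N+:4]#[C:9]C#N>>CO[c:1]1[o:7][c:9](C#N)[n:4][n:2]1`. The step drawn here, read from left to right, is a ring closure of an N-acyl nitrile imine to a 1,3,4-oxadiazole. The ring closes through the carbonyl oxygen of the alkoxycarbonyl group on nitrogen, not through that group's alkoxy oxygen. C9-O7 is the one new bond on the product side, and the drawing shows no pair of atoms coming apart. C1-O7, the carbonyl bond of the reactant, drops to a single bond. N2-C1 rises to a double bond in a Kekulé drawing of the product. In that same drawing, C9-N4 is a double bond, and in the reactant it is a triple bond. The reactant is an open chain: C1 carries the methoxy group and is joined to N2, which has the formal negative charge. N4 has the formal positive charge, and C9 carries the cyano group. The product is a neutral five-membered ring of C1, O7, C9, N4 and N2, with O7 between the two ring carbons. All energies are electronic energies in the gas phase; the two levels differ in how the energy is computed, not in the structures: the geometries are those of B3LYP-D3(BJ)/def2-SVP; reaction energies are differences between the reactant and the product, each at its lowest located minimum. This step's reaction energy is -16.0 kcal/mol at B3LYP-D3(BJ)/def2-SVP and -16.7 kcal/mol at B3LYP-D3(BJ)/def2-TZVP: the reaction energy shifts by -0.7 kcal/mol. Among the 134 steps counted for this class, shifts run from +0.1 kcal/mol to +1.4 kcal/mol in eight cases of ten, with a median of +0.9 kcal/mol; among those counted, this step lies under that span. Given a further step of the class, add 0.9 kcal/mol to its reaction energy at B3LYP-D3(BJ)/def2-SVP to estimate the one at B3LYP-D3(BJ)/def2-TZVP; 0.8 kcal/mol is the margin, as far as that span reaches from the median; the margin is on the shift between the two levels alone, not on how accurate either level is. Worked on this step, -16.0 kcal/mol plus 0.9 kcal/mol makes -15.1 kcal/mol; the value computed at B3LYP-D3(BJ)/def2-TZVP is -16.7 kcal/mol, 1.6 kcal/mol away, outside the margin. On the same geometries the more reliable ωB97M-V/def2-TZVP gives this step a reaction energy of -29.2 kcal/mol.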